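`FC(F)(F)[C:9]([O:3][CH2:2][CH:5]=[CH2:1])=[CH2:6]`

Notes to self on what "the barrier" of this rearrangement means.

The ring in which everything happens has six atoms: C1, C5, C2, O3, C9, C6. The reactant is `C=CCOC(=C)C(F)(F)F`, with labels `FC(F)(F)[C:9]([O:3][CH2:2][CH:5]=[CH2:1])=[CH2:6]`. O3 links the allyl piece (C2, C5, C1) to C9. C9 also bears the trifluoromethyl group and is double-bonded to the methylene end C6. The product is `C=CCCC(=O)C(F)(F)F`.

Reading the bonds off the drawings. C6-C1 forms. O3-C2 breaks. C9-O3 rises to a double bond, and C2-C5 rises to a double bond. C6-C9 drops to a single bond, and C5-C1 drops to a single bond. That makes six bonds changing around a ring of six atoms, in the same step. The calculation finds the ring at the transition state in a boat shape.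

Open questions: how high is the saddle point above the reactant? How does the number move with the kind of energy quoted? What do other levels give on the same geometry?

Convention for what comes now: barriers are counted from the reactant at its lowest located minimum; unless something else is named they are given in electronic energy, in the gas phase, at ωB97M-V/def2-TZVP//B3LYP-D3(BJ)/def2-SVP.

In that convention the calculation gives a 33.5 kcal/mol barrier in electronic energy above the reactant at its lowest located minimum at ωB97M-V/def2-TZVP//B3LYP-D3(BJ)/def2-SVP in the gas phase.

Now the kind of energy, one correction at a time. Zero-point energy is the vibrational energy that a molecule keeps even in its lowest vibrational state, and it differs between a minimum and a saddle point. According to the calculation, going from electronic energy to electronic energy with zero-point energy lowers the barrier, counted from the reactant at its lowest located minimum, by 1.3 kcal/mol. With the thermal terms added, going from electronic energy to enthalpy lowers the barrier, counted from the reactant at its lowest located minimum, by 1.7 kcal/mol. For the harmonic free energy the calculation finds that going from electronic energy to free energy (harmonic, 1 atm) moves the barrier, counted from the reactant at its lowest located minimum, by 0.4 kcal/mol, which counts as about the same.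

Before the remaining kinds of free energy, the level of theory. Same geometry, other functionals and basis sets: the calculation finds that on this one geometry the barrier in electronic energy above the reactant at its lowest located minimum in the gas phase comes to 27.5 kcal/mol at B3LYP-D3(BJ)/def2-SVP, 35.0 kcal/mol at M06-2X/def2-TZVP, 34.7 kcal/mol at ωB97X-D/def2-SVP and 33.5 kcal/mol at ωB97M-V/def2-TZVP. Against the level of the geometry itself, going from B3LYP-D3(BJ)/def2-SVP to M06-2X/def2-TZVP//B3LYP-D3(BJ)/def2-SVP, in electronic energy in the gas phase, raises the barrier by 7.5 kcal/mol. Likewise, going from B3LYP-D3(BJ)/def2-SVP to ωB97X-D/def2-SVP//B3LYP-D3(BJ)/def2-SVP, in electronic energy in the gas phase, raises the barrier by 7.2 kcal/mol.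

Back to the free energy, with two choices still open: how the low modes are handled, and the standard state. Changing only the standard state of the harmonic value, the calculation gives a 33.1 kcal/mol barrier in free energy (harmonic, 1 M) above the reactant at its lowest located minimum at ωB97M-V/def2-TZVP//B3LYP-D3(BJ)/def2-SVP in the gas phase. With both choices changed, the calculation gives a 32.8 kcal/mol barrier in free energy (low modes after Grimme, 1 M) above the reactant at its lowest located minimum at ωB97M-V/def2-TZVP//B3LYP-D3(BJ)/def2-SVP in the gas phase.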